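In the step `[H]/N=[C:2](\[N:6]=[CH:7]/C)[O:5]C>>C[O:5][CH:7](C)[N:6]=[C:2]=N`, the bond C7-O5 has to be made and the bond C2-O5 has to be broken: what does this step do to its atoms, and how large is its barrier? In this step a carbon-oxygen bond forms, a carbon-oxygen bond breaks, a carbon-nitrogen single bond becomes a double bond and a carbon-nitrogen double bond becomes a single bond; the steps of its class, steps that start from one molecule, taken from a public data set and computed anew, all share this pattern of bonds between the same elements. The sorting looks at the changing bonds and at which of them share an atom, at nothing beyond in the molecule; the members hold up to 9 non-hydrogen atoms. The reactant is an open-chain molecule built around C2. C2 has three neighbours: O5, N6 and a nitrogen that bears one hydrogen and is joined to C2 by a double bond. O5 bears a methyl group besides its bond to C2. N6 is joined to C2 by a single bond and to C7 by a double bond, and it bears nothing else. C7 carries one hydrogen and a methyl group. O5 and C7 stand three bonds apart, along the path through C2 and N6. C2-O5 breaks and C7-O5 forms in the same step, and O5 passes with its methyl group from C2 to C7. C7-N6 drops to a single bond and C2-N6 rises to a double bond. At the saddle point the reacting atoms C2, N6, C7 and O5 form a ring of four atoms. In the product C7 is a carbon with four single bonds, one of them to O5, and C2 bears no oxygen and stands between two double bonds, one to N6 and one to the nitrogen with the hydrogen. Both barriers count from the minimum at the reactant end of the path, at B3LYP-D3(BJ)/def2-SVP, with geometries and harmonic frequencies of that level, as an ideal gas at 298.15 K and 1 atm; in this class one molecule passes through the saddle point. The Gibbs free energy of activation is the electronic barrier plus the changes in zero-point energy and thermal enthalpy, plus the entropy term, which is minus the temperature times the change in entropy. In electronic energy the barrier is 51.2 kcal/mol, in free energy 50.1 kcal/mol: this step's correction comes to -1.1 kcal/mol. In the 66 steps counted for this class the median correction is -1.5 kcal/mol, four in five from -2.9 kcal/mol to -0.5 kcal/mol; this step's correction lies inside that range. Taking 1.5 kcal/mol off the electronic barrier of each of these steps gave the one in free energy to within 1.4 kcal/mol in at least four cases in five: the margin to keep. Applied here the rule yields 49.7 kcal/mol, the calculation 50.1 kcal/mol; that leaves 0.4 kcal/mol, which is inside the margin.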